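`[CH:1]#[N+:2][CH2-:3].C1CC1[CH:9]=[CH2:6]>>C1CC1[C@@H:9]1[CH:1]=[N:2][CH2:3][CH2:6]1`

`[CH:1]#[N+:2][CH2-:3].N#CC[CH:9]=[CH2:6]>>N#CC[C@H:9]1[CH:1]=[N:2][CH2:3][CH2:6]1`

One class holds both reactions shown: taken from left to right as drawn, either one is a 1,3-dipolar cycloaddition of a nitrile ylide to an alkene.

One group separates the two drawings: C9 carries a cyclopropyl ring in the cyclopropyl member and a cyanomethyl group in the cyanomethyl member. On the left-hand side of each reaction stand two separate molecules: the nitrile ylide, with the chain C1, N2, C3, and an alkene whose double bond joins C9 and C6. On the right-hand side stands one neutral molecule with a five-membered ring of C9, C1, N2, C3 and C6. Two bonds are new on the right: C1-C9 and C3-C6 form. C9-C6 drops to a single bond, the triple bond of the ylide is drawn as a carbon-nitrogen double bond in the ring, and the formal charges on N2 and C3 are gone. The changed group stands directly on C9, an atom whose bonds change: an alkene carbon on the left, a ring carbon on the right.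

Two reaction energies within 1.0 kcal/mol of each other are too close to call; otherwise the more negative one is named as the lower; for both members the reaction energy is taken between the separate, relaxed molecules of the two sides, right-hand side less left-hand side; the same structures, those optimised at B3LYP-D3(BJ)/def2-SVP, are used at both levels; what is compared throughout is the electronic reaction energy in the gas phase.

The reaction energies at B3LYP/def2-SVP are -63.6 kcal/mol (the cyclopropyl member) and -65.4 kcal/mol (the cyanomethyl member); the difference comes to 1.8 kcal/mol, and the lower value belongs to the cyanomethyl member.

For the reaction energy at B3LYP-D3(BJ)/def2-SVP the calculation returns -69.1 kcal/mol for the cyclopropyl member and -70.5 kcal/mol for the cyanomethyl member: a difference of 1.4 kcal/mol, and the cyanomethyl member lies lower.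

Run the cyanomethyl member's reaction forwards and the cyclopropyl member's backwards, on paper: the energy of that exchange is the cyanomethyl member's reaction energy less the cyclopropyl member's.

On going from B3LYP/def2-SVP to B3LYP-D3(BJ)/def2-SVP the reaction energy of the cyclopropyl member shifts by -5.5 kcal/mol, the one of the cyanomethyl member by -5.1 kcal/mol; the difference reads -1.8 kcal/mol at B3LYP/def2-SVP and -1.4 kcal/mol at B3LYP-D3(BJ)/def2-SVP and so changes by 0.4 kcal/mol.

Within the class (328 counted pairs from 315 reactions), one reaction energy shifts by 7.4 kcal/mol and a pair's difference by 0.7 kcal/mol (median sizes); in eight pairs out of ten the difference changes by 1.3 kcal/mol at most; a lower member can be named at B3LYP/def2-SVP in 192 pairs: at B3LYP-D3(BJ)/def2-SVP the same member is lower in 170, the other in 2, and the call is too close in 20; this pair was itself counted for the class.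

Given a further pair from this class, carry the difference at B3LYP/def2-SVP over unchanged; eight times out of ten the difference at B3LYP-D3(BJ)/def2-SVP lies within 1.3 kcal/mol of that; in 170 of the 192 ranked pairs the lower member stays the same; for a single reaction energy the median shift is 7.4 kcal/mol: at least twice a difference's 0.7 kcal/mol; the 1.3 kcal/mol reflects how the differences scatter, not how accurate either level is.

For this pair the rule is off by 0.4 kcal/mol, a miss within the 1.3 kcal/mol that covers eight pairs in ten; and the cyanomethyl member keeps the lower reaction energy from B3LYP/def2-SVP to B3LYP-D3(BJ)/def2-SVP.

How often such an estimate holds was counted on some computed cases of the class; for further cases it may hold less often.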